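The forecaster had the drawn structures and nothing computed. It saw the reactant `CC(C)(C)O/[CH:9]=[CH:5]\[CH2:6][O:7][CH:2]=[CH2:8]` and the product `CC(C)(C)O[C@@H:9]([CH2:8][CH:2]=[O:7])[CH:5]=[CH2:6]`, and it had been told which bonds change and that the reacting atoms close a ring of six atoms in a boat shape. It had no energy, no length and no bond order.

What do the drawings say? O7 links the vinyl part, C2 and C8, to the allyl part, C6, C5 and C9. C8-C9 forms and O7-C6 breaks. In the product C2 and O7 make up an aldehyde group, C5 and C6 are a terminal alkene, and C9 is a stereocentre that bears the tert-butoxy group.

How did the forecaster get from there to a barrier? The forecaster reasoned that a carbonyl group made at the cost of an enol ether should give the step a clear driving force. It expected the allyl part to take on some positive character as O7-C6 loosens. The forecaster thought that the oxygen substituent on C9 would steady that character and would take something off the barrier. It expected the cis placement of this substituent to shrink the usual cost of a boat relative to a chair, but it thought that the boat would still pay a price of its own.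

What did it picture for the geometry? The forecaster argued that the same substituent should pull the two fragments somewhat apart, with O7-C6 stretched and C8-C9 still long. It expected the two changes to run roughly evenly, and it guessed a transition state that would be central.

Now to the optimised structure, beginning with the new carbon-carbon bond. The saddle point has C8-C9 at 2.52 Å at the transition state, on the way to C8-C9 at 1.55 Å at the product end of the path. The blind forecast of 2.35 Å for C8-C9 at the transition state is 0.17 Å shorter than the calculated value.

The ether bond comes next. The path starts with O7-C6 at 1.43 Å at the reactant end of the path and reaches O7-C6 at 2.14 Å at the transition state. For this distance, the forecast of 1.95 Å for O7-C6 is 0.19 Å shorter than the calculated value.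

How far have the two bonds come in bond order? A word on definitions: charges are IAO charges and bond orders are Wiberg bond orders in the IAO basis, at B3LYP-D3(BJ)/def2-SVP. The saddle point shows C8-C9 with a bond order of 0.25 at the transition state and O7-C6 with a bond order of 0.28. C8-C9 has made 26% of its change in bond order, and O7-C6 has made 70% of its change in bond order. By this measure the two changes run less evenly than the forecaster expected, with bond breaking ahead of bond forming. On average the two forming and breaking bonds stand at 48% of their change in bond order. Where that places the saddle point along the path: the blind forecast that the transition state would be central holds: this is a central transition state.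

How high is the climb? The convention comes in here: unless something else is named, an energy here is a free energy (low modes after Grimme, 1 M) at ωB97M-V/def2-TZVP on geometries from B3LYP-D3(BJ)/def2-SVP in the gas phase, and a barrier is counted from the reactant at its lowest located minimum. The product side lies at a -13.9 kcal/mol reaction energy in free energy (low modes after Grimme, 1 M) between the separate, relaxed molecules of the two sides at ωB97M-V/def2-TZVP//B3LYP-D3(BJ)/def2-SVP in the gas phase. The boat saddle point stands at a barrier in free energy (low modes after Grimme, 1 M) above the reactant at its lowest located minimum at ωB97M-V/def2-TZVP//B3LYP-D3(BJ)/def2-SVP in the gas phase that comes to 36.1 kcal/mol. The blind forecast of 32.0 kcal/mol for the barrier in free energy (low modes after Grimme, 1 M) above the reactant at its lowest located minimum at ωB97M-V/def2-TZVP//B3LYP-D3(BJ)/def2-SVP in the gas phase lies 4.1 kcal/mol under the calculated value.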